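Student: What does the step `CO[C:1]#[CH:4].C[BH:3]C>>CO[C:1](=[CH2:4])[B:3](C)C` do, and how far does its barrier depend on the way it is calculated?

Tutor: Two bonds have to be made, C1-B3 and C4-H3, and one has to be broken, B3-H3. The step drawn here, read from left to right, is a hydroboration of an alkyne by a free monomeric borane, boron and hydrogen adding to one side over four centres. The alkyne is `[CH:4]#[C:1]OC`: C1 carries a methoxy group through its oxygen, and C4, the terminal carbon, carries one hydrogen. The borane is `C[BH:3]C`: B3 carries two methyl groups and H3. Boron goes to the carbon with the methoxy group, and H3 goes to the terminal carbon C4. In the product `[CH2:4]=[C:1](OC)[B:3](C)C`, C1 bears the methoxy group and the dimethylboryl group, C4 is a methylene end bearing the former H3 and its original hydrogen, and C1-C4, a triple bond in the alkyne, stands as a double bond. Gas phase, electronic energies, barriers from the separated molecules; the geometries come from B3LYP-D3(BJ)/def2-SVP. +3.7 kcal/mol: by so much this step's barrier moves from B3LYP-D3(BJ)/def2-SVP, 2.0 kcal/mol, to B3LYP-D3(BJ)/def2-TZVP, 5.7 kcal/mol. Its class, 67 steps computed alike, has a median of +4.1 kcal/mol for that change, with eight of ten from +3.5 kcal/mol to +5.6 kcal/mol: this step lies inside that span. For a next step of this class computed alike, add the class's median to its barrier at B3LYP-D3(BJ)/def2-SVP and allow 1.5 kcal/mol either way for the barrier at B3LYP-D3(BJ)/def2-TZVP: in the class itself that held for eight of ten or more of the steps. With nothing added this step's barriers at B3LYP-D3(BJ)/def2-SVP and at B3LYP-D3(BJ)/def2-TZVP lie 3.7 kcal/mol apart; the sum with the median, 6.1 kcal/mol, is 0.4 kcal/mol off, within the allowance. The 67 steps counted include this step.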